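Start with the groups on the reacting atoms, as drawn in `N#C[C:2]([CH:3]=[CH2:1])=[CH2:9].CN(C)C(=O)[C:8]#[CH:5]>>CN(C)C(=O)[C:8]1=[CH:5][CH2:9][C:2](C#N)=[CH:3][CH2:1]1`. Look at the four-carbon chain: a cyano group sits on C2, and C2 also carries the double bond to the methylene end C9. The other methylene end, C1, sits on C3, which bears a hydrogen. On the alkyne, a dimethylamide group stands on C8, and C5 bears a hydrogen. What must change? C1-C8 forms and C9-C5 forms, so a six-membered ring closes. C3-C2 rises to a double bond. C1-C3 drops to a single bond, and so does C2-C9. C8-C5, drawn triple in the alkyne, is a double bond in the ring.

As drawn, from left to right, this step is a Diels-Alder reaction with an alkyne as the dienophile. Turning an acyl group about its bond to the alkyne carbon can give more than one saddle point, and only one of them is given here, so its barrier is not shown to be the lowest; a check of eight reactions of amide, aldehyde, trifluoromethyl ketone and diester alkynes (b3lyp-d3bj with def2-svp, up to five starts each) found two to four, the two lowest about the same in height on six, close on two.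

What would you expect from these structures alone? The forecaster reasoned that the cyano group would make the diene a poorer electron donor toward a dienophile already poor in electrons. The forecaster argued that the nitrogen lone pair would dampen the pull of the amide carbonyl on the triple bond. The forecaster judged the pairing of C8 with C1 to be the electronically less favoured one. Bending the linear alkyne carbons should cost extra distortion. The forecaster concluded that these effects would push the barrier above that of a well-matched pair. For the whole step, the forecaster reasoned that two strong sigma bonds would replace two weaker pi bonds. Some cyano conjugation should remain across C2-C3, and the step was expected to be exothermic.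

So how high is the saddle point? The setting, unless another is named: electronic energy, ωB97M-V/def2-TZVP//B3LYP-D3(BJ)/def2-SVP, the gas phase, with a barrier measured from the separated molecules. The calculation finds a 17.4 kcal/mol barrier in electronic energy above the separated molecules at ωB97M-V/def2-TZVP//B3LYP-D3(BJ)/def2-SVP in the gas phase. The blind forecast of 25.0 kcal/mol for the barrier in electronic energy above the separated molecules at ωB97M-V/def2-TZVP//B3LYP-D3(BJ)/def2-SVP in the gas phase turned out 7.6 kcal/mol too high.

Now you can walk through the kinds of energy for this one saddle point. Begin with the vibrations at the zero point: you then read an 18.3 kcal/mol barrier in electronic energy with zero-point energy above the separated molecules at ωB97M-V/def2-TZVP//B3LYP-D3(BJ)/def2-SVP in the gas phase. Step on to enthalpy, and the saddle point stands at a 17.9 kcal/mol barrier in enthalpy above the separated molecules at ωB97M-V/def2-TZVP//B3LYP-D3(BJ)/def2-SVP in the gas phase. The height that enters the rate of a step is the difference between the saddle point and the starting molecules at a stated temperature and standard state, with the thermal terms counted in. What does that height come to here? You arrive at a 30.6 kcal/mol barrier in free energy (harmonic, 1 atm) above the separated molecules at ωB97M-V/def2-TZVP//B3LYP-D3(BJ)/def2-SVP in the gas phase. Treat the low modes differently and you have a 31.8 kcal/mol barrier in free energy (low modes after Grimme, 1 atm) above the separated molecules at ωB97M-V/def2-TZVP//B3LYP-D3(BJ)/def2-SVP in the gas phase. Next, change the standard state with those low modes kept, which leaves a 29.9 kcal/mol barrier in free energy (low modes after Grimme, 1 M) above the separated molecules at ωB97M-V/def2-TZVP//B3LYP-D3(BJ)/def2-SVP in the gas phase. Return to the plain harmonic treatment at that standard state, and you find a 28.7 kcal/mol barrier in free energy (harmonic, 1 M) above the separated molecules at ωB97M-V/def2-TZVP//B3LYP-D3(BJ)/def2-SVP in the gas phase.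

Where does the step lead? The molecules show a reaction energy of -66.6 kcal/mol in electronic energy between the separate, relaxed molecules of the two sides at ωB97M-V/def2-TZVP//B3LYP-D3(BJ)/def2-SVP in the gas phase. The blind forecast of -52.0 kcal/mol for the reaction energy in electronic energy between the separate, relaxed molecules of the two sides at ωB97M-V/def2-TZVP//B3LYP-D3(BJ)/def2-SVP in the gas phase turned out 14.6 kcal/mol too high. The path shows a reaction energy of -59.9 kcal/mol in electronic energy between the minima at the two ends of the path at ωB97M-V/def2-TZVP//B3LYP-D3(BJ)/def2-SVP in the gas phase. Its ends also give a reaction energy of -60.2 kcal/mol in electronic energy between the minima at the two ends of the path at B3LYP-D3(BJ)/def2-SVP in the gas phase.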